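The forecaster reasoned that a ring with three nitrogens would be electron-poor and that a vinyl group on an amide nitrogen would be electron-rich. The step as drawn is `[cH:10]1[cH:11][n:4][n:5][cH:3][n:7]1.CC(=O)N[CH:1]=[CH2:8]>>CC(=O)N[C@@H:1]1[C@H:11]2[CH:10]=[N:7][C@H:3]([N:5]=[N:4]2)[CH2:8]1`. The step drawn here, read from left to right, is a Diels-Alder reaction of an azine with an alkene. Partner A is `[cH:10]1[cH:11][n:4][n:5][cH:3][n:7]1`, which bears C3, N4, N5, N7, C10 and C11, and partner B is `[CH2:8]=[CH:1]NC(C)=O`, which bears C1 and C8.

What can be read off the drawing before anything is computed? C11-C1 and C3-C8 are the two bonds that form. C3 stands between N5 and N7, and C11 stands between N4 and C10. C1 bears the amide nitrogen, and C8 is the methylene end of the vinyl group.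

Which end should pair with which? The forecaster reasoned that the amide nitrogen would push electron density onto C8. The forecaster judged that C3 would be the most electron-deficient ring carbon on account of its two nitrogen neighbours. It concluded that C8 to C3 would be the best match. The forecaster expected C3-C8 to be well formed at the transition state and C11-C1 to stay much longer. And the height of the barrier? The forecaster reasoned that disrupting the ring would cost energy, and it thought that the strong orbital match would keep the barrier in check. The forecaster pictured a ring still near planarity with one new bond barely begun, and it concluded that the transition state would be early.

Each of these claims needs its number, and what has to be known first is how high the climb is. What follows is electronic energy at ωB97M-V/def2-TZVP on geometries from B3LYP-D3(BJ)/def2-SVP in the gas phase wherever nothing else is named, with each barrier counted from the separated molecules. A first figure from the calculation is a barrier in electronic energy above the separated molecules at B3LYP-D3(BJ)/def2-SVP in the gas phase that comes to 14.2 kcal/mol. The figure to judge by is a barrier in electronic energy above the separated molecules at ωB97M-V/def2-TZVP//B3LYP-D3(BJ)/def2-SVP in the gas phase that comes to 18.1 kcal/mol. The blind forecast of 18.0 kcal/mol for the barrier in electronic energy above the separated molecules at ωB97M-V/def2-TZVP//B3LYP-D3(BJ)/def2-SVP in the gas phase came out 0.1 kcal/mol too low, which counts as a hit.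

Where does the step end? The two sides of the reaction are separated by a reaction energy of -16.9 kcal/mol in electronic energy between the separate, relaxed molecules of the two sides at ωB97M-V/def2-TZVP//B3LYP-D3(BJ)/def2-SVP in the gas phase.

Now the geometry: how far apart are the atoms of each new bond at the saddle point? The optimised structure has C11-C1 at 2.37 Å at the transition state. The forecast of 2.70 Å for C11-C1 came out 0.33 Å too long. For the other new bond, the computed structure shows C3-C8 at 1.92 Å. The forecast of 2.05 Å for C3-C8 came out 0.13 Å too long, which counts as a hit. What do those distances have to reach? The finished bonds stand at C11-C1 at 1.58 Å at the product end of the path and C3-C8 at 1.55 Å.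

What does it cost to bring the two partners into this geometry? The 25.8 kcal/mol of electronic energy to distort partner A, the 11.6 kcal/mol of electronic energy to distort partner B and the electronic interaction energy of -23.2 kcal/mol between them add up to the barrier of 14.2 kcal/mol in electronic energy above the separated molecules at B3LYP-D3(BJ)/def2-SVP in the gas phase.

Which pairing of frontier orbitals is the closer one? The gap from the HOMO of partner B to the LUMO of partner A at B3LYP-D3(BJ)/def2-SVP, 4.0 eV, is smaller than the gap from the HOMO of partner A to the LUMO of partner B at B3LYP-D3(BJ)/def2-SVP, 6.4 eV.

Does charge really cross between the partners? Before that can be answered, the terms need fixing: charges are IAO charges and bond orders are Wiberg bond orders in the IAO basis, at B3LYP-D3(BJ)/def2-SVP. Partner A has taken up 0.21 e of charge at the transition state.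

What is happening inside the ring? The calculation finds a bond order of 1.63 for N4-N5 at the transition state and a bond order of 1.62 for C10-N7.

That leaves the question of where on the path the saddle point stands, and for that the new bonds must be inspected. Their computed values are a bond order of 0.28 for C11-C1 and a bond order of 0.53 for C3-C8. C11-C1 stands at 30% of its change in bond order, and C3-C8 stands at 56% of its change in bond order. The two forming bonds have made 43% of their change in bond order on average. The blind forecast that the transition state would be early does not hold: the saddle point is central.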